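Groups at the reacting atoms, read straight off the drawing `C[C:9]#[N+:6][N-:2][C:3](C(F)(F)F)=[CH2:5]>>C[C:9]1=[N:6][N:2]=[C:3](C(F)(F)F)[CH2:5]1`: a methyl group on C9, and a trifluoromethyl group on C3, right next to the methylene end C5.

As drawn, from left to right, this step is a 1,5-electrocyclisation of an N-vinyl nitrile imine.

Left side, then: an open chain with no ring anywhere, and its reacting carbons, C9 and C5, stand at the two ends of the five-atom spine C9, N6, N2, C3, C5. C9 is triply bonded to N6, which carries a formal plus charge. N6 is singly bonded to N2, which carries a formal minus charge. N2 is singly bonded to C3, and C3 is doubly bonded to the methylene carbon C5.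

Right side: a neutral five-membered ring made of those same five atoms, with its two nitrogens adjacent and both formal charges gone. One new bond appears, C9-C5, and it closes the ring by joining the two ends of the chain. No pair of atoms loses its bond outright; what is gone is multiple-bond character. C9-N6 drops to a double bond. N2-C3 rises to a double bond. C3-C5 drops to a single bond. C5 is now a ring methylene bonded to C3 and C9, and C9 carries its methyl group, N6 and C5.

Both levels are run on one set of geometries, from B3LYP-D3(BJ)/def2-SVP; all energies are electronic energies in the gas phase; by reaction energy is meant the difference between the reactant and the product, each at its lowest located minimum. For this step the calculation gives a reaction energy of -36.1 kcal/mol at B3LYP-D3(BJ)/def2-SVP and of -46.6 kcal/mol at ωB97M-V/def2-TZVP: a shift of -10.5 kcal/mol. Over 133 counted steps of this class, the shift has its median at -11.2 kcal/mol; -12.4 kcal/mol to -10.3 kcal/mol holds eight of ten; this step is among those counted and lies inside that span. Given a further step of the class, take 11.2 kcal/mol off its reaction energy at B3LYP-D3(BJ)/def2-SVP to estimate the one at ωB97M-V/def2-TZVP, give or take 1.2 kcal/mol, that span's farthest reach from its median; what the margin covers is the shift's spread among the counted steps, not the error of either level. This step by the rule: -36.1 kcal/mol less 11.2 kcal/mol comes to -47.3 kcal/mol; at ωB97M-V/def2-TZVP the calculation gives -46.6 kcal/mol; the two values lie 0.7 kcal/mol apart, inside the margin.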